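Student: If a paper quotes a barrier for this ring contraction, how much does the number depend on the level it was evaluated at?

Tutor: Let us read the structures before any number. The reactant `C[C:1]1(C)C[CH:5]=[C:8](N)[C:2]1=O` is a five-membered ring. C1 carries two methyl groups and is bonded to the carbonyl carbon C2. C2 is bonded to C8, which bears the amino group and is drawn with a double bond to C5. C5 has one hydrogen, and a methylene group links it back to C1. The product is `C[C:1]1(C)C[CH:5]1[C:8](N)=[C:2]=O`.

What has to happen? C1-C2 breaks, which opens the five-membered ring. C1-C5 forms, and with the methylene group between them C1 and C5 now sit in a three-membered ring. C8-C5 drops to a single bond and C2-C8 rises to a double bond, so C2 ends with two double bonds, one to oxygen and one to C8, outside the small ring. At the saddle point the reacting atoms C1, C2, C8 and C5 form a ring of four atoms.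

The saddle point and the minima on both sides of it were optimised at B3LYP-D3(BJ)/def2-SVP; the other two levels are single points on those structures. How does the barrier differ at each of them, and how high is it in each case?

A convention comes before the numbers: energies are given in electronic energy at B3LYP-D3(BJ)/def2-SVP in the gas phase, unless something else is named, and a barrier is counted from the minimum at the reactant end of the path.

Take the shifts one level at a time. Leaving out the dispersion term, set against B3LYP-D3(BJ)/def2-SVP, B3LYP/def2-SVP//B3LYP-D3(BJ)/def2-SVP moves the barrier, counted from the minimum at the reactant end of the path, by 0.3 kcal/mol, which counts as about the same, both in electronic energy in the gas phase. For the remaining level the calculation finds that, set against B3LYP-D3(BJ)/def2-SVP, M06-2X/def2-TZVP//B3LYP-D3(BJ)/def2-SVP raises the barrier, counted from the minimum at the reactant end of the path, by 2.9 kcal/mol, both in electronic energy in the gas phase.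

Now the barriers themselves, in the same order: keeping the structures of the saddle point and of the minima on both sides as B3LYP-D3(BJ)/def2-SVP gave them, the barrier in electronic energy above the minimum at the reactant end of the path in the gas phase is 87.0 kcal/mol at B3LYP-D3(BJ)/def2-SVP, 86.6 kcal/mol at B3LYP/def2-SVP and 89.9 kcal/mol at M06-2X/def2-TZVP.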